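Both reactions start from the same dipole, `CC(C)/C=[S+]/[O-]`, and both close the same kind of ring. With its atoms numbered, the methyl reaction runs `CC(C)/[CH:2]=[S+:5]/[O-:3].C/[CH:8]=[CH:9]/C>>CC(C)[C@@H:2]1[S:5][O:3][C@H:9](C)[C@H:8]1C`. Two bonds form, C2-C8 and O3-C9. The double bonds C2-S5 and C8-C9 each drop to a single bond. The product `CC(C)[C@@H:2]1[S:5][O:3][C@H:9](C)[C@H:8]1C` carries a five-membered ring made of C2, S5, O3, C9 and C8.

One thing is changed. The alkene `C/[CH:8]=[CH:9]/C` is replaced by `C/[CH:8]=[CH:9]/SC`, with a methylthio group where the methyl group stood on C9. The swap sits directly on a reacting atom, one that takes on a new bond to O3. The methyl group on C8 stays as it was.

As a chemist planning this reaction, I have three questions. How high is each barrier? What happens to each of the two new bonds? What happens to the charge on C9?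

One note before the energies: what follows is electronic energy at ωB97M-V/def2-TZVP on geometries from B3LYP-D3(BJ)/def2-SVP in the gas phase, with each barrier counted from the separated molecules, wherever nothing else is named. Going from the methyl member to the methylthio member lowers the barrier in electronic energy above the separated molecules at ωB97M-V/def2-TZVP//B3LYP-D3(BJ)/def2-SVP in the gas phase by 7.2 kcal/mol, from 19.2 kcal/mol to 12.0 kcal/mol.

Now to the two transition states, each with a ring of five reacting atoms. Bond orders are Wiberg bond orders in the IAO basis and charges are IAO charges, at B3LYP-D3(BJ)/def2-SVP. The transition state is early in both members.

The new group sits on C9. The bond to ask about next is O3-C9, and the plain question is how long it is. O3-C9 at the transition state of the methyl member, 2.27 Å, is shorter than that bond at the transition state of the methylthio member, 2.59 Å. Then comes C2-C8, the other new bond. C2-C8 at the transition state of the methylthio member, 2.01 Å, is shorter than that bond at the transition state of the methyl member, 2.19 Å. Comparing the two bonds within one structure, at the transition state of the methylthio member, O3-C9 is less advanced than C2-C8.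

Next, the charges, starting on the carbon that carries the swapped group. The charge on C9 at the transition state of the methyl member, -0.04 e, is more positive than that at the transition state of the methylthio member, -0.26 e. Two other reacting atoms come after it, O3 and C2. The charge on O3 at the transition state of the methylthio member, -0.80 e, is more negative than that at the transition state of the methyl member, -0.74 e, and the charge on C2 at the transition state of the methyl member, -0.27 e, and that at the transition state of the methylthio member, -0.27 e, are about the same.

Where does the step end? Each reaction finishes at its ring product. The reaction energy in electronic energy between the separate, relaxed molecules of the two sides at ωB97M-V/def2-TZVP//B3LYP-D3(BJ)/def2-SVP in the gas phase for the methyl member, -37.9 kcal/mol, is lower than that for the methylthio member, -36.7 kcal/mol.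

Does the C2-C8 distance at the transition state go along with the barrier here?

In this pair the lower barrier in electronic energy above the separated molecules at ωB97M-V/def2-TZVP//B3LYP-D3(BJ)/def2-SVP in the gas phase goes with the shorter C2-C8 distance at the transition state.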